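The forecaster in this case could see the two reactant structures, the product, the bonds that change, the level and the medium; it could see no number of the calculation. The step as drawn is `COC(=O)C[C:8]#[N+:1][S-:4].c1coc([CH:7]=[CH2:5])c1>>COC(=O)C[C:8]1=[N:1][S:4][C@H:7](c2ccco2)[CH2:5]1`. As drawn, from left to right, this step is a 1,3-dipolar cycloaddition of a nitrile sulfide to an alkene. Partner A is `COC(=O)C[C:8]#[N+:1][S-:4]`, which bears N1, S4 and C8, and partner B is `[CH2:5]=[CH:7]c1ccco1`, which bears C5 and C7.

What the drawing offers is plain. In partner A, C8 is triple-bonded to N1, S4 sits on N1, and a methylene carrying the ester group sits on C8; the formal plus stands on N1 and the formal minus on S4. In partner B, a vinyl group hangs on a furan ring, with C7 attached to the ring and C5 at the terminus. The drawn product holds a new five-membered ring with nitrogen and sulfur in it. C8-C5 and S4-C7 form, and C5-C7 drops to a single bond, while C8-N1 goes from drawn triple to drawn double.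

The forecaster reasoned that an unsymmetrical dipole with a large, diffuse sulfur atom would keep S4-C7 long at the transition state. It expected a tighter C8-C5 contact beside it. It also reasoned that normal sulfur-carbon bonds were themselves long. For the barrier, the forecaster judged the nitrile sulfide to be a reactive, short-lived dipole and the vinylfuran to be electron-rich and conjugated, so the electronic part of the climb should be small. It expected the lost translational and rotational entropy of a bimolecular step to add to that in free energy. The forecaster concluded that a strongly exothermic ring closure should place the transition state early on the path.

The optimised saddle point carries a single imaginary frequency of 338i cm-1. Across the forming ring it shows C8-C5 measuring 2.21 Å at the transition state. The forecast of 2.25 Å for C8-C5 is 0.04 Å longer than the calculated value and counts as a hit. At the sulfur end it has S4-C7 measuring 3.04 Å. The forecast of 2.60 Å for S4-C7 is 0.44 Å shorter than the calculated value. The finished ring has C8-C5 measuring 1.52 Å at the product end of the path and S4-C7 measuring 1.89 Å. The path runs in one stage, and C8-C5 makes up 92% of the stretching of the two forming bonds in the imaginary mode.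

How far have the bonds come? Charges are IAO charges and bond orders are Wiberg bond orders in the IAO basis, at B3LYP-D3(BJ)/def2-SVP. The saddle point has a C8-C5 bond order of 0.28 at the transition state and an S4-C7 bond order of 0.16. For the bonds drawn triple and double on the left, the same structure has a C8-N1 bond order of 2.18 and a C5-C7 bond order of 1.60. In terms of progress, C8-C5 stands at 28% of its change in bond order, and S4-C7 stands at 18% of its change in bond order. The two forming bonds have made 23% of their change in bond order on average. As to where the transition state sits on the path, the blind forecast that the transition state would be early holds: the transition state is early.

Across the two partners, partner A has taken up 0.03 e of charge at the transition state, and partner B has given up 0.03 e of charge at the transition state.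

The energies come next, and energies are given in free energy (low modes after Grimme, 1 atm) at ωB97M-V/def2-TZVP//B3LYP-D3(BJ)/def2-SVP in the gas phase, unless something else is named, and a barrier is counted from the separated molecules. Partner A pays 13.1 kcal/mol of electronic energy to distort partner A into its transition-state shape at B3LYP-D3(BJ)/def2-SVP in the gas phase. Partner B pays 4.3 kcal/mol of electronic energy to distort partner B into its transition-state shape at B3LYP-D3(BJ)/def2-SVP in the gas phase. On the side of the contact between them, the calculation has an electronic interaction energy of -16.7 kcal/mol between the two distorted partners at the transition state at B3LYP-D3(BJ)/def2-SVP in the gas phase. The whole step comes with a reaction energy of -34.5 kcal/mol in free energy (low modes after Grimme, 1 atm) between the separate, relaxed molecules of the two sides at ωB97M-V/def2-TZVP//B3LYP-D3(BJ)/def2-SVP in the gas phase. The climb to the saddle point comes to a barrier of 22.7 kcal/mol in free energy (low modes after Grimme, 1 atm) above the separated molecules at ωB97M-V/def2-TZVP//B3LYP-D3(BJ)/def2-SVP in the gas phase. The blind forecast of 18.0 kcal/mol for the barrier in free energy (low modes after Grimme, 1 atm) above the separated molecules at ωB97M-V/def2-TZVP//B3LYP-D3(BJ)/def2-SVP in the gas phase lies 4.7 kcal/mol under the calculated value.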